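`CO[C:1](=[CH2:8])[O:6][CH2:4]/[CH:3]=[CH:5]/OC(C)=O`

Six atoms carry every change in this step: C1, O6, C4, C3, C5 and C8. In the reactant `CO[C:1](=[CH2:8])[O:6][CH2:4]/[CH:3]=[CH:5]/OC(C)=O` they lie as an open chain, with C8 as the methylene end of a double bond at C1, and C5 as the alkene carbon that bears the acetoxy group. The product is `CO[C:1]([CH2:8][C@H:5](OC(C)=O)[CH:3]=[CH2:4])=[O:6]`. Reading one structure against the other, C8-C5 forms and O6-C4 breaks. C1-O6 rises to a double bond, and so does C4-C3. C8-C1 drops to a single bond, as does C3-C5. At the transition state the reacting atoms close a ring of six atoms, a chair.

How high is the saddle point? Before any figure can mean something, what has to be known about it? The method, the medium, the kind of energy and the zero of the count. For what comes next, the level is ωB97M-V/def2-TZVP//B3LYP-D3(BJ)/def2-SVP in the gas phase and the energies are given in electronic energy, unless something else is named; a barrier is counted from the reactant at its lowest located minimum. On these terms the calculation finds a 24.3 kcal/mol barrier in electronic energy above the reactant at its lowest located minimum at ωB97M-V/def2-TZVP//B3LYP-D3(BJ)/def2-SVP in the gas phase.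

Is that the only honest figure for this saddle point? The kind of energy is the first thing to vary. What do the vibrations at rest do to it? Here going from electronic energy to electronic energy with zero-point energy at B3LYP-D3(BJ)/def2-SVP in the gas phase lowers the barrier, counted from the reactant at its lowest located minimum, by 1.6 kcal/mol, and the result is a 22.6 kcal/mol barrier in electronic energy with zero-point energy above the reactant at its lowest located minimum at ωB97M-V/def2-TZVP//B3LYP-D3(BJ)/def2-SVP in the gas phase. What does the thermal content add? One step on stands a 22.4 kcal/mol barrier in enthalpy above the reactant at its lowest located minimum at ωB97M-V/def2-TZVP//B3LYP-D3(BJ)/def2-SVP in the gas phase.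

The free energy of activation is the difference in free energy between the transition state and the chosen starting point, and it is the quantity that enters the rate constant. In the harmonic treatment, going from electronic energy to free energy (harmonic, 1 atm) at B3LYP-D3(BJ)/def2-SVP in the gas phase moves the barrier, counted from the reactant at its lowest located minimum, by 0.8 kcal/mol, which counts as about the same. Does the standard state matter for a molecule that rearranges alone? The computed answer is a 23.5 kcal/mol barrier in free energy (harmonic, 1 M) above the reactant at its lowest located minimum at ωB97M-V/def2-TZVP//B3LYP-D3(BJ)/def2-SVP in the gas phase.

And where does the count begin? The chain has a lowest minimum, and the path from the saddle point ends in a minimum of its own. For this second starting point the optimised structures yield a 20.8 kcal/mol barrier in electronic energy above the minimum at the reactant end of the path at ωB97M-V/def2-TZVP//B3LYP-D3(BJ)/def2-SVP in the gas phase.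

One doubt is left: how are the softest vibrations to be handled in the free energy? With them treated apart, the same saddle point shows a 23.1 kcal/mol barrier in free energy (low modes after Grimme, 1 atm) above the reactant at its lowest located minimum at ωB97M-V/def2-TZVP//B3LYP-D3(BJ)/def2-SVP in the gas phase.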